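Notes to self: one pair, one change. Start with the drawing: `O=c1o[cH:3][c:9](C(F)(F)F)[cH:2][cH:4]1.O=[N+]([O-])c1ccc([C:5]#[CH:8])cc1>>O=C1O[C@H:3]2[C:9](C(F)(F)F)=[CH:2][C@@H:4]1[CH:8]=[C:5]2c1ccc([N+](=O)[O-])cc1`. In the ring of `O=c1[cH:4][cH:2][c:9](C(F)(F)F)[cH:3]o1`, C3 sits next to the ring oxygen, C4 sits next to the carbonyl carbon, and the trifluoromethyl group stands on C9, bonded to C3 and C2. The alkyne end C8 carries a hydrogen and C5 carries the aryl group. Two bonds form, C4-C8 and C3-C5. What differs between the members is the group on C5, an atom that takes on a new bond in this step: 4-nitrophenyl in `C#Cc1ccc([N+](=O)[O-])cc1`, 2-furyl in `C#Cc1ccco1`.

From these structures one would expect an electron-poor ring that should pair best with an electron-rich alkyne. The forecaster reasoned that the ring carbonyl and the trifluoromethyl group would both drain the ring. It reasoned that a 2-furyl group would push density onto C5 and C8, and that a 4-nitrophenyl group would make the alkyne electron-poor. The forecaster thought that two electron-poor partners would meet in the nitro member, and the orbital gap would widen. The forecaster expected the 2-furyl member to have the lower barrier. It reasoned that the polar effect of an aryl group would act through one extra bond, which would limit the gap. The forecaster guessed a size for that gap as well.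

Energies are given in electronic energy at ωB97M-V/def2-TZVP//B3LYP-D3(BJ)/def2-SVP in the gas phase, unless something else is named, and a barrier is counted from the separated molecules. Direction of the effect: the blind forecast that the 2-furyl member would have the lower barrier holds: the barrier in electronic energy above the separated molecules at ωB97M-V/def2-TZVP//B3LYP-D3(BJ)/def2-SVP in the gas phase for the 2-furyl member, 20.9 kcal/mol, is lower than that for the 4-nitrophenyl member, 22.6 kcal/mol. Going from one member to the other, the barrier in electronic energy above the separated molecules at ωB97M-V/def2-TZVP//B3LYP-D3(BJ)/def2-SVP in the gas phase of the 2-furyl member lies 1.7 kcal/mol below that of the 4-nitrophenyl member. The blind forecast of 2.5 kcal/mol for the gap by which the 2-furyl member would lie below the other, both barriers taken in electronic energy above the separated molecules at ωB97M-V/def2-TZVP//B3LYP-D3(BJ)/def2-SVP in the gas phase, came out 0.8 kcal/mol too large, which counts as a hit.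

Now each member's transition state. Bond orders are Wiberg bond orders in the IAO basis, at B3LYP-D3(BJ)/def2-SVP. The varied group stands on C5. The bond to ask about next is C3-C5. For its distance, C3-C5 at the transition state of the 4-nitrophenyl member, 2.31 Å, is longer than that bond at the transition state of the 2-furyl member, 2.24 Å. As for its progress, the share of its change in bond order that C3-C5 has made at the transition state of the 4-nitrophenyl member, 29%, and that at the transition state of the 2-furyl member, 33%, are about the same.

Then the other new bond, at the alkyne end that carries the hydrogen. Here C4-C8 at the transition state of the 4-nitrophenyl member, 2.09 Å, is shorter than that bond at the transition state of the 2-furyl member, 2.22 Å. In bond order, the share of its change in bond order that C4-C8 has made at the transition state of the 4-nitrophenyl member, 42%, is larger than that at the transition state of the 2-furyl member, 34%.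

Next, the two bonds inside each member. For the nitro compound, C3-C5 at the transition state of the 4-nitrophenyl member, 2.31 Å, is longer than C4-C8, 2.09 Å. For the furan compound, C4-C8 at the transition state of the 2-furyl member, 2.22 Å, and C3-C5, 2.24 Å, are about the same, and at the transition state of the 2-furyl member, C4-C8 and C3-C5 are about equally far along. On the position along the path, the transition state is early in both members.

Where the step ends: the reaction energy in electronic energy between the separate, relaxed molecules of the two sides at ωB97M-V/def2-TZVP//B3LYP-D3(BJ)/def2-SVP in the gas phase for the 4-nitrophenyl member, -40.0 kcal/mol, is higher than that for the 2-furyl member, -42.4 kcal/mol.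

And does the C3-C5 distance at the transition state go along with the barrier in this pair?

In this pair the lower barrier in electronic energy above the separated molecules at ωB97M-V/def2-TZVP//B3LYP-D3(BJ)/def2-SVP in the gas phase goes with the shorter C3-C5 distance at the transition state.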